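Notes to self on a proton shift inside `[H]/N=C(C)/C(O)=C/N`, going to `CC(=[NH2+])/C([O-])=C/N`. With labels the whole step is `[H]/[N:8]=[C:3](C)/[C:4]([OH:1])=[CH:7]/N>>C[C:3](=[NH2+:8])/[C:4]([O-:1])=[CH:7]/N`.

Read the drawing. O1 is a hydroxyl oxygen on C4 and carries H1. C4 is double-bonded to C7, and C7 bears an amino group. Next to C4 sits C3, which holds a methyl group and is double-bonded to N8, an imine nitrogen with one hydrogen of its own. In the product the former H1 is on N8, N8 has a formal positive charge and O1 a formal negative one. So two bonds to H1 are at stake: O1-H1 breaks and N8-H1 forms. The atoms H1, O1, C4, C3 and N8 close a ring of five at the transition state.

What would one expect from the structures alone? The forecaster reasoned that a small ring should force a bent transfer, and that this should add to the cost. The forecaster argued that separating charge with no surrounding medium should be costly, so the product should lie above the reactant. The forecaster inferred that the transition state should look like the product, with H1 mainly on the nitrogen side. The forecaster pictured one proton passing between two heavy atoms as a single exchange, so it expected no intermediate and no second phase. It expected the two bonds to change together. The barrier was expected to reflect both the bent ring and the charge separation.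

Conventions for what comes next: unless something else is named, an energy here is an electronic energy at B3LYP-D3(BJ)/def2-SVP in the gas phase, and a barrier is counted from the minimum at the reactant end of the path. Also, the bond orders are of Wiberg's kind, in the IAO basis and the charges are IAO charges.

Now walk the path from the reactant end. The thing to watch is where H1 stands between O1 and N8. How high is the top, and where is the proton there? The calculation gives that at 58% of the stretch of the path in which the bonds change the electronic energy at B3LYP-D3(BJ)/def2-SVP in the gas phase is 13.4 kcal/mol above the minimum at the reactant end of the path, with N8-H1 at 1.19 Å (bond order 0.57), O1-H1 at 1.37 Å (0.32). Where is the saddle? According to the calculation, the transition state comes at 58% of the stretch of the path in which the bonds change. On its position: the blind forecast that the transition state would be late holds: judged by how far the bond changes have come, the transition state is late.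

The climb itself comes out of the calculation as a barrier of 13.4 kcal/mol in electronic energy above the minimum at the reactant end of the path at B3LYP-D3(BJ)/def2-SVP in the gas phase. On the same geometries the calculation gives a barrier of 17.0 kcal/mol in electronic energy above the minimum at the reactant end of the path at ωB97M-V/def2-TZVP//B3LYP-D3(BJ)/def2-SVP in the gas phase. On the height: the blind forecast of 24.0 kcal/mol for the barrier in electronic energy above the minimum at the reactant end of the path at B3LYP-D3(BJ)/def2-SVP in the gas phase came out 10.6 kcal/mol too high.

Do the two bonds to H1 keep pace? According to the calculation, N8-H1 reaches half of its change at 50% of the stretch of the path in which the bonds change, and O1-H1 reaches half of its change at 51% of that stretch. On the sequence: the blind forecast that the two bonds would change together along the path is left without a verdict here.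

Past the saddle, look at the product end, again at H1 and its two neighbours. The calculation gives that at 99% of the stretch of the path in which the bonds change the electronic energy at B3LYP-D3(BJ)/def2-SVP in the gas phase is 10.4 kcal/mol above the minimum at the reactant end of the path, with N8-H1 at 1.03 Å (bond order 0.79), O1-H1 at 1.82 Å (0.10).

Remaining question: what is the shape of the path as a whole? Here the blind forecast that the path would run in one stage holds: the path has a single stage.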